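Start with the partner common to both reactions, `C=C/[CH:4]=[N+:3](/C)[O-:9]`: C4 carries a vinyl group, N3 carries a methyl group and a formal positive charge, and O9 carries a formal negative charge. The alkene `C[C:5](C)=[CH:7]C(F)F` has two methyl groups on C5 and a difluoromethyl group on C7. In `C[C:5](C)=[CH:7][N+](=O)[O-]` the same C7 carries a nitro group, and nothing else is changed.

What happens to these atoms? The reaction as drawn is `C=C/[CH:4]=[N+:3](/C)[O-:9].C[C:5](C)=[CH:7]C(F)F>>C=C[C@@H:4]1[N:3](C)[O:9][C:5](C)(C)[C@H:7]1C(F)F`. C4-C7 forms and O9-C5 forms, so a ring of five atoms closes through C4, N3, O9, C5 and C7. The varied group stands on C7, an atom that gains a bond, and O9-C5 closes at the neighbouring carbon C5.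

What should the swap do to the barrier? The forecaster reasoned that a nitro group on C7 would conjugate with the double bond and pull the alkene's empty orbital down. It thought a difluoromethyl group would withdraw through sigma bonds alone and lower that orbital less. The forecaster argued that the nitro group would also polarize the double bond to suit the two new bonds. The forecaster expected the nitro member to have the lower barrier. It guessed a size for the gap as well.

The level is ωB97M-V/def2-TZVP//B3LYP-D3(BJ)/def2-SVP in the gas phase, the energies are given in electronic energy and a barrier is counted from the separated molecules, unless something else is named. The blind forecast that the nitro member would have the lower barrier holds: the barrier in electronic energy above the separated molecules at ωB97M-V/def2-TZVP//B3LYP-D3(BJ)/def2-SVP in the gas phase for the nitro member, 8.7 kcal/mol, is lower than that for the difluoromethyl member, 12.4 kcal/mol. On the size of the gap, the blind forecast of 5.0 kcal/mol for the gap by which the nitro member would lie below the other, both barriers taken in electronic energy above the separated molecules at ωB97M-V/def2-TZVP//B3LYP-D3(BJ)/def2-SVP in the gas phase, came out 1.3 kcal/mol too large, which counts as a hit. From the one member to the other, the barrier in electronic energy above the separated molecules at ωB97M-V/def2-TZVP//B3LYP-D3(BJ)/def2-SVP in the gas phase of the nitro member lies 3.7 kcal/mol below that of the difluoromethyl member. Alongside it, the barrier in electronic energy above the separated molecules at B3LYP-D3(BJ)/def2-SVP in the gas phase for the difluoromethyl member, 7.1 kcal/mol, is higher than that for the nitro member, 5.5 kcal/mol.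

What do the two transition states look like, bond by bond? The changed group stands on C7. The next bond to ask about is C4-C7. By bond order is meant the Wiberg bond order in the IAO basis, at B3LYP-D3(BJ)/def2-SVP. For this new bond, the two members are about the same in the C4-C7 distance and the share of its change in bond order that C4-C7 has made, all at the transition state.

What of the other new bond, O9-C5? In length, O9-C5 at the transition state of the difluoromethyl member, 2.01 Å, is longer than that bond at the transition state of the nitro member, 1.86 Å. In bond order, the share of its change in bond order that O9-C5 has made at the transition state of the difluoromethyl member, 43%, is smaller than that at the transition state of the nitro member, 55%. Within the difluoromethyl member, O9-C5 and C4-C7 are about equally far along at the transition state of the difluoromethyl member.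

Where does each path stand at its saddle point, and where does it end? Along the path, the transition state is central in both members. At the product end, the reaction energy in electronic energy between the separate, relaxed molecules of the two sides at ωB97M-V/def2-TZVP//B3LYP-D3(BJ)/def2-SVP in the gas phase for the difluoromethyl member, -34.5 kcal/mol, and that for the nitro member, -33.6 kcal/mol, are about the same.

Does the O9-C5 distance at the transition state go along with the barrier in this pair?

In this pair the lower barrier in electronic energy above the separated molecules at ωB97M-V/def2-TZVP//B3LYP-D3(BJ)/def2-SVP in the gas phase goes with the shorter O9-C5 distance at the transition state.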